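What stands on the reacting atoms? In the diene `[CH2:7]=[CH:2]/[CH:6]=[CH:5]/OC` the chain runs C5, C6, C2, C7. C5 carries a methoxy group, and C7 is an unsubstituted methylene end. In the partner `O=C/[CH:9]=[CH:1]/C(F)(F)F` the double bond C1-C9 has an aldehyde group on C9 and a trifluoromethyl group on C1.

Which bonds must change? C7-C1 forms and C5-C9 forms, so a cyclohexene ring closes. C7-C2, C6-C5 and C1-C9 each drop to a single bond, and C2-C6 rises to a double bond. In the product `CO[C@H]1C=CC[C@H](C(F)(F)F)[C@H]1C=O` the methoxy-bearing carbon is bonded to the aldehyde-bearing carbon. The path treated here is endo, with the aldehyde carbonyl group s-cis to the C1-C9 double bond.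

How high would one put the climb from the structures alone? The forecaster reasoned that the methoxy group pushes electron density into the diene. It reasoned that the aldehyde and trifluoromethyl groups both pull density out of the other double bond, so that the frontier-orbital gap should be small. The barrier was therefore expected to lie below that of the unsubstituted parent pair. For the reaction energy, the forecaster argued that two pi bonds are traded for two sigma bonds, and it expected a strong release of energy with only a mild offset from the lost conjugation of the diene.

Before any value, the convention: energies are given in electronic energy at ωB97M-V/def2-TZVP//B3LYP-D3(BJ)/def2-SVP in the gas phase, unless something else is named, and a barrier is counted from the separated molecules. The saddle point then stands at a barrier of 11.3 kcal/mol in electronic energy above the separated molecules at ωB97M-V/def2-TZVP//B3LYP-D3(BJ)/def2-SVP in the gas phase. On the height of the climb, the blind forecast of 13.0 kcal/mol for the barrier in electronic energy above the separated molecules at ωB97M-V/def2-TZVP//B3LYP-D3(BJ)/def2-SVP in the gas phase came out 1.7 kcal/mol too high, which counts as a hit. The ring closure comes with a -44.1 kcal/mol reaction energy in electronic energy between the separate, relaxed molecules of the two sides at ωB97M-V/def2-TZVP//B3LYP-D3(BJ)/def2-SVP in the gas phase. The blind forecast of -38.0 kcal/mol for the reaction energy in electronic energy between the separate, relaxed molecules of the two sides at ωB97M-V/def2-TZVP//B3LYP-D3(BJ)/def2-SVP in the gas phase came out 6.1 kcal/mol too high.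

What happens to this value as the kind of energy changes? With vibrations at rest included, the same saddle point has a barrier of 13.3 kcal/mol in electronic energy with zero-point energy above the separated molecules at ωB97M-V/def2-TZVP//B3LYP-D3(BJ)/def2-SVP in the gas phase. The thermal step leads to a barrier of 12.4 kcal/mol in enthalpy above the separated molecules at ωB97M-V/def2-TZVP//B3LYP-D3(BJ)/def2-SVP in the gas phase.

The free energy of activation is the difference in free energy between the transition state and the chosen starting point, and it is the quantity that enters a rate expression. Here the calculation finds a barrier of 27.2 kcal/mol in free energy (harmonic, 1 atm) above the separated molecules at ωB97M-V/def2-TZVP//B3LYP-D3(BJ)/def2-SVP in the gas phase. Treating the low modes differently yields a barrier of 27.9 kcal/mol in free energy (low modes after Grimme, 1 atm) above the separated molecules at ωB97M-V/def2-TZVP//B3LYP-D3(BJ)/def2-SVP in the gas phase. With the other standard state, the result is a barrier of 26.0 kcal/mol in free energy (low modes after Grimme, 1 M) above the separated molecules at ωB97M-V/def2-TZVP//B3LYP-D3(BJ)/def2-SVP in the gas phase.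

From where else can one count? Two molecules that meet offer a second starting point for the count. Counting from there leaves a barrier of 12.5 kcal/mol in electronic energy above the complex of the two partners at ωB97M-V/def2-TZVP//B3LYP-D3(BJ)/def2-SVP in the gas phase. In free energy the same starting point has a barrier of 15.4 kcal/mol in free energy (low modes after Grimme, 1 M) above the complex of the two partners at ωB97M-V/def2-TZVP//B3LYP-D3(BJ)/def2-SVP in the gas phase.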